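`C[N:9]=[N+:6]=[N-:3].COCC[C:5]#[CH:8]>>COCC[c:5]1[n:9](C)[n:6][n:3][cH:8]1`

`C=CC[N:9]=[N+:6]=[N-:3].COCC[C:5]#[CH:8]>>C=CC[n:9]1[n:6][n:3][cH:8][c:5]1CCOC`

The pair shown is made of two reactions of a single class: from left to right as drawn, a 1,3-dipolar cycloaddition of an azide to an alkyne each time.

Notes to self: both reactions share the alkyne, with its methoxyethyl chain on C5 and its hydrogen on C8, and the azide chain N9, N6, N3. On the left-hand side of each stand two separate molecules, an azide and that alkyne; on the right-hand side stands one molecule, with a five-membered ring made of N9, N6, N3, C8 and C5. Two bonds are new on the right: N9-C5 forms and N3-C8 forms, and these close the ring. Nothing is drawn as broken, but the triple bond between C5 and C8 is gone, the two double bonds along N9, N6 and N3 are gone, and the formal plus on N6 and minus on N3 are gone; those three links now belong to the ring. The one changed group is the substituent on N9: a methyl group in the methyl member, an allyl group in the allyl member. On both sides it sits directly on N9, an atom whose bonds change. On the right-hand side that makes it the substituent of a ring nitrogen next to C5, which carries the methoxyethyl chain. The carbon-carbon double bond of the allyl group lies further off, with the methylene carbon between it and N9.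

The four numbers rest on the structures optimised at B3LYP-D3(BJ)/def2-SVP, on which the harmonic frequencies are computed at the same level; either member's reaction energy is a difference between the separate, relaxed molecules of the two sides: right-hand side less left-hand side; two reaction energies within 1.0 kcal/mol of each other are too close to call; otherwise the more negative one is named as the lower; the reaction energies compared come from the single level B3LYP-D3(BJ)/def2-SVP, for the gas phase; the zero-point-corrected energy of a molecule is its electronic energy together with what its harmonic vibrations hold at absolute zero.

The methyl member has a reaction energy of -77.3 kcal/mol in electronic energy, the allyl member one of -76.2 kcal/mol: a difference of 1.1 kcal/mol, and the methyl member lies lower.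

For the reaction energy in the zero-point-corrected energy the calculation returns -71.8 kcal/mol for the methyl member and -71.0 kcal/mol for the allyl member: too close to call, the difference being 0.8 kcal/mol.

The difference, the allyl member's reaction energy less the methyl member's, is itself a reaction energy: that of a formal exchange, the allyl member's reaction run forwards and the methyl member's run backwards.

On going from electronic energy to the zero-point-corrected energy the reaction energy of the methyl member shifts by +5.5 kcal/mol, the one of the allyl member by +5.2 kcal/mol; that takes the difference from +1.1 kcal/mol to +0.8 kcal/mol: a change of 0.3 kcal/mol.

For this class the count runs over 420 pairs, which draw on 327 reactions: the median sizes are 5.0 kcal/mol for the shift of a reaction energy and 0.1 kcal/mol for the change of a difference; in eight pairs out of ten the change stays at 0.3 kcal/mol or less; for the 264 pairs that can be ranked in electronic energy, the ranking in the zero-point-corrected energy is the same in 255, reversed in none and too close to call in 9; this pair is part of that count.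

On a further pair from this class, take the difference in the zero-point-corrected energy to be its value in electronic energy: within 0.3 kcal/mol of that value eight times out of ten; of the 264 ranked pairs the ranking survives in 255; one reaction energy alone shifts by 5.0 kcal/mol in the median, at least double the 0.1 kcal/mol of a difference; the 0.3 kcal/mol reflects how the differences scatter, not how accurate the harmonic treatment is.

Held against that rule, this pair's difference changes by 0.3 kcal/mol, within the rule's 0.3 kcal/mol; and a ranking is possible in electronic energy (the methyl member lower) but not in the zero-point-corrected energy.

How often such an estimate holds was counted on some computed cases of the class; for further cases it may hold less often.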